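The question is what separates the barrier of this step between two kinds of calculation on one set of geometries, and what allowance that leaves for a next step of its class.

On the left of `[CH:4]#[N+:5][S-:1].FC(F)(F)Oc1ccc([C:8]#[N:3])cc1>>FC(F)(F)Oc1ccc(-[c:8]2[s:1][n:5][cH:4][n:3]2)cc1`, a single hydrogen sits on C4 of the small molecule and an aryl ring sits on C8 of the other. The step drawn here, read from left to right, is a 1,3-dipolar cycloaddition of a nitrile sulfide to a nitrile.

The small molecule, `[CH:4]#[N+:5][S-:1]`, is a chain of three heavy atoms: C4 carries its hydrogen and is joined by a triple bond to N5, and N5 is joined to S1. N5 bears a formal positive charge and S1 a formal negative charge, and S1 carries no further group. The other molecule, `[N:3]#[C:8]c1ccc(OC(F)(F)F)cc1`, is a benzene ring with two groups opposite each other: the cyano group, C8 triple-bonded to N3, and a trifluoromethoxy group, whose oxygen stands on the ring. N3 is the terminal atom of the cyano group and bears no substituent.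

Two bonds form: C4-N3 joins the carbon end of the chain to the nitrogen of the cyano group, and S1-C8 joins the sulfur end to the cyano carbon. The triple bond C4-N5 becomes a double bond, and the triple bond N3-C8 becomes a double bond as well. The sulfur-nitrogen bond is present on both sides. The product, `FC(F)(F)Oc1ccc(-[c:8]2[n:3][cH:4][n:5][s:1]2)cc1`, has a new five-membered ring of S1, N5, C4, N3 and C8, and the formal charges are gone; C4 now bears its hydrogen between two nitrogens, and C8 bears the aryl ring between S1 and N3.

Electronic energies in the gas phase, barriers from the separated molecules; both levels on geometries from B3LYP-D3(BJ)/def2-SVP. -5.6 kcal/mol: by so much this step's barrier moves from B3LYP/def2-SVP, 10.1 kcal/mol, to B3LYP-D3(BJ)/def2-SVP, 4.5 kcal/mol. Among the 30 steps of its class computed alike the median move is -6.5 kcal/mol; between -7.0 kcal/mol and -5.8 kcal/mol lie eight of ten: this step lies over the upper end of that span. Add the class's median to a barrier at B3LYP/def2-SVP: in eight of ten or more of these steps the sum lay within 0.7 kcal/mol of the barrier at B3LYP-D3(BJ)/def2-SVP; on a next step of the class allow for as much. On this step itself 10.1 kcal/mol with the median added gives 3.6 kcal/mol, 0.9 kcal/mol from the 4.5 kcal/mol at B3LYP-D3(BJ)/def2-SVP: outside that allowance; taken as it is, the barrier at B3LYP/def2-SVP misses that at B3LYP-D3(BJ)/def2-SVP by 5.6 kcal/mol; this step is itself among the 30 steps counted.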